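Start with what the drawing hands you: `N#CC[C:7]1=[CH:9][CH2:4][O:6][C:5](=O)[CH2:1]1>>N#CC[C:7]([CH:9]=[CH2:4])=[CH2:1].O=[C:5]=[O:6]`. On the left stands a six-membered ring with an ester group built into it. C5 is the carbonyl carbon, and O6 is the ring oxygen bonded to it. C1 is a methylene carbon between C5 and C7, and C4 is a second methylene carbon, between O6 and C9. C7 and C9 share the one carbon-carbon double bond of the ring. C9 carries a single hydrogen, while C7 carries the cyanomethyl group, which stands outside the ring. So C1 links the carbon end of the ester group to one alkene carbon, and C4 links the oxygen end of the ester group to the other.

On the right the ring is gone, and two molecules stand in its place: the diene `[CH2:4]=[CH:9][C:7](=[CH2:1])CC#N` and carbon dioxide `O=[C:5]=[O:6]`. Now count the changes. Two bonds break: C1-C5 breaks, and C4-O6 breaks. These two bonds lie on either side of the O6-C5 link, so the ester unit leaves the ring whole. No new link between atoms appears, and every other change is a change of bond order. In the diene, C1-C7 rises to a double bond, C9-C4 rises to a double bond, and C7-C9 drops to a single bond. In carbon dioxide, O6-C5 rises to a double bond. The four carbons C1, C7, C9 and C4 stay linked as a chain, and the cyanomethyl group stays on C7, an inner carbon of the diene. No reagent is drawn: the arrow runs from one molecule to two. What does it cost to take this ring apart?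

Energies are electronic, at B3LYP-D3(BJ)/def2-SVP; the barrier is counted from the minimum at the reactant end of the path; each number in a solvent rests on single points at the gas-phase geometries and is set against the gas phase; 0.5 kcal/mol or less counts as about the same. For this ring opening the calculation finds a barrier of 40.5 kcal/mol in the gas phase. C5 and O6 leave the ring with the carbonyl oxygen as carbon dioxide. The conductor-like model lowers the barrier by 2.1 kcal/mol in acetonitrile and lowers it by 1.1 kcal/mol in toluene. SMD lowers the barrier by 1.7 kcal/mol in acetonitrile and lowers it by 0.5 kcal/mol in toluene: the second counts as about the same as in the gas phase. Between the conductor-like model and SMD the barrier differs most for toluene: by 0.6 kcal/mol, SMD's being the higher. By charge is meant the IAO charge. The labelled atoms are the ring atoms as drawn, C1, C4, C5, O6, C7 and C9, and at them C1-C5 breaks, C4-O6 breaks, C1-C7 rises to a double bond, C9-C4 rises to a double bond, O6-C5 rises to a double bond and C7-C9 drops to a single bond. Signs aside, the labelled atoms bear 0.29 e more charge at the transition state than at the reactant end of the path. In every 100 steps computed alike whose labelled atoms bear over 0.10 e more charge, signs aside, at the transition state, acetonitrile in the conductor-like model lowers the barrier in 71, raises it in 9 and leaves it about the same in 20: this step belongs to the 71 with the lower barrier; in SMD acetonitrile lowers this step's barrier.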